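Look at the step on the board with me: `Cc1ccc[n:2]c1.C[C:5]1(C(F)(F)F)[O:8][O:9]1>>Cc1ccc[n+:2]([O-:8])c1.C[C:5](C(F)(F)F)=[O:9]`. The forecaster thought at once of the lone pair on N2 attacking O8 along the axis of the O8-O9 bond. The step drawn here, read from left to right, is an oxidation of a pyridine at nitrogen to its N-oxide by a dioxirane. Partner A is `Cc1ccc[n:2]c1`, which bears N2, and partner B is `C[C:5]1(C(F)(F)F)[O:8][O:9]1`, which bears C5, O8 and O9. You can read the rest off the drawing: a ring of C5, O8 and O9, with a methyl group and a trifluoromethyl group on C5, and a methyl group on the pyridine ring of the other molecule. N2-O8 forms, while O8-O9 and O8-C5 break, and O9 stays on C5 as the ketone oxygen.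

How easy should this be? The forecaster reasoned that the trifluoromethyl group on C5 should make the dioxirane more electrophilic and lower the barrier. It argued that the ring nitrogen would act as a good, directional nucleophile and that the step should be facile. And what should the saddle point look like? The forecaster judged that a strong nucleophile and a very exothermic outcome should give an early transition state. It reasoned that O8-O9 should be stretched and still unbroken there, with the nitrogen-oxygen bond only partly formed. The forecaster expected O8-C5 to stay close to its length in the intact ring, since it should break only once nitrogen had captured O8 and O9 had begun to form the carbonyl.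

Now to the calculation, and to the peroxide bond. The path opens with O8-O9 at 1.50 Å at the reactant end of the path, and the optimised saddle point has O8-O9 at 1.91 Å at the transition state. The forecast of 1.80 Å for O8-O9 came out 0.11 Å too short, which counts as a hit. Turn to the other ring bond on O8. Here the path opens with O8-C5 at 1.37 Å at the reactant end of the path, and the saddle point has O8-C5 at 1.43 Å at the transition state. The forecast of 1.42 Å for O8-C5 came out 0.01 Å too short, which counts as a hit. And the bond being made? The computed structure has N2-O8 at 1.82 Å, and the path ends with N2-O8 at 1.28 Å at the product end of the path.

By bond order is meant the Wiberg bond order in the IAO basis, by charge the IAO charge, at B3LYP-D3(BJ)/def2-SVP. How far have the bonds come at the saddle point? You find N2-O8 with a bond order of 0.48 at the transition state, O8-O9 with a bond order of 0.47 and O8-C5 with a bond order of 0.85. For the carbonyl of the ketone to come, the calculation has O9-C5 with a bond order of 1.13. O8-O9 has made 53% of its change in bond order, and N2-O8 has made 38% of its change in bond order. O8-C5 has made 10% of its change in bond order. The three forming and breaking bonds have made 34% of their change in bond order on average. The blind forecast that the transition state would be early holds: the transition state is early. As for the sequence, along the path O8-O9 changes before O8-C5. Does the path stop anywhere on the way? The path runs in one stage.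

Where does the charge go? On the nitrogen, the path opens with -0.29 e on N2 at the reactant end of the path and reaches -0.02 e on N2 at the transition state. On the future ketone oxygen, next comes -0.23 e on O9 at the reactant end of the path, then -0.47 e on O9 at the transition state. Now the frontier orbitals of the two partners. The gap from the HOMO of partner B to the LUMO of partner A at B3LYP-D3(BJ)/def2-SVP, 7.4 eV, is larger than the gap from the HOMO of partner A to the LUMO of partner B at B3LYP-D3(BJ)/def2-SVP, 5.5 eV.

Now the energies. The setting, unless another is named: free energy (low modes after Grimme, 1 M), ωB97X-D/def2-TZVP//B3LYP-D3(BJ)/def2-SVP, the gas phase, with a barrier measured from the complex of the two partners. What does it cost to bend each partner into its saddle-point shape? The electronic distortion energy of partner A at B3LYP-D3(BJ)/def2-SVP in the gas phase, 1.6 kcal/mol, is smaller than that of partner B, 28.8 kcal/mol. Set beside these comes an electronic interaction energy of -30.1 kcal/mol between the two distorted partners at the transition state at B3LYP-D3(BJ)/def2-SVP in the gas phase. And the whole step? The calculation arrives at a -35.4 kcal/mol reaction energy in free energy (low modes after Grimme, 1 M) between the minima at the two ends of the path at ωB97X-D/def2-TZVP//B3LYP-D3(BJ)/def2-SVP in the gas phase. How high is the climb to the saddle point? With the saddle point and the minima on both sides kept as optimised at B3LYP-D3(BJ)/def2-SVP, the barrier in free energy (low modes after Grimme, 1 M) above the complex of the two partners in the gas phase comes to 9.3 kcal/mol at B3LYP-D3(BJ)/def2-SVP, 8.0 kcal/mol at B3LYP-D3(BJ)/def2-TZVP, 12.9 kcal/mol at PBE0-D3(BJ)/def2-SVP, 18.5 kcal/mol at ωB97M-V/def2-TZVP and 16.4 kcal/mol at ωB97X-D/def2-TZVP. The blind forecast of 14.0 kcal/mol for the barrier in free energy (low modes after Grimme, 1 M) above the complex of the two partners at ωB97X-D/def2-TZVP//B3LYP-D3(BJ)/def2-SVP in the gas phase came out 2.4 kcal/mol too low.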